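Question: how does the computed barrier of the cycloaddition `Cl/[CH:8]=[CH:1]/[CH:4]=[CH2:5].CC(=O)[C:9](C)=[CH2:7]>>CC(=O)[C@:9]1(C)[C@H:8](Cl)[CH:1]=[CH:4][CH2:5][CH2:7]1` depend on the level of theory at which the energy is taken?

Answer. Begin with the structures as drawn. The diene `[CH2:5]=[CH:4]/[CH:1]=[CH:8]/Cl` carries a chlorine atom on C8, one end of its four-carbon chain; the other end, C5, is an unsubstituted methylene group. In the alkene `[CH2:7]=[C:9](C)C(C)=O`, C9 bears a methyl group and an acetyl group, while C7 is a plain methylene end. Two bonds form: C5-C7 joins the two methylene ends, and C8-C9 joins the chlorine-bearing carbon to the carbon that carries methyl and acetyl. Within the diene, C5-C4 drops to a single bond, C1-C8 drops to a single bond, and C4-C1 rises to a double bond. In the alkene, C7-C9 drops to a single bond. The product `CC(=O)[C@@]1(C)CCC=C[C@H]1Cl` is a cyclohexene with chlorine and the quaternary carbon on neighbouring ring positions. At the saddle point the reacting atoms form a ring of six atoms, with the diene s-cis and the approach endo. The saddle point and the minima on both sides were optimised at B3LYP-D3(BJ)/def2-SVP in the gas phase; every other level is a single point on those geometries.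

Two things are open. What does leaving the geometry's own level do to the barrier? And how high is the barrier at each level?

A convention comes before any energy: unless something else is named, an energy here is an electronic energy at B3LYP-D3(BJ)/def2-SVP in the gas phase, and a barrier is counted from the separated molecules.

The shifts are taken in the order of the level names. Set against B3LYP-D3(BJ)/def2-SVP, B3LYP/def2-SVP//B3LYP-D3(BJ)/def2-SVP raises the barrier, counted from the separated molecules, by 11.8 kcal/mol, both in electronic energy in the gas phase. Set against B3LYP-D3(BJ)/def2-SVP, B3LYP-D3(BJ)/def2-TZVP//B3LYP-D3(BJ)/def2-SVP raises the barrier, counted from the separated molecules, by 5.5 kcal/mol, both in electronic energy in the gas phase. Set against B3LYP-D3(BJ)/def2-SVP, M06-2X/6-311+G(d,p)//B3LYP-D3(BJ)/def2-SVP raises the barrier, counted from the separated molecules, by 5.5 kcal/mol, both in electronic energy in the gas phase. Set against B3LYP-D3(BJ)/def2-SVP, PBE0-D3(BJ)/def2-SVP//B3LYP-D3(BJ)/def2-SVP lowers the barrier, counted from the separated molecules, by 1.6 kcal/mol, both in electronic energy in the gas phase. Set against B3LYP-D3(BJ)/def2-SVP, PBE0-D3(BJ)/def2-TZVP//B3LYP-D3(BJ)/def2-SVP raises the barrier, counted from the separated molecules, by 2.8 kcal/mol, both in electronic energy in the gas phase.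

Now the barriers themselves, for this one saddle point: with the saddle point and the minima on both sides kept as optimised at B3LYP-D3(BJ)/def2-SVP, the barrier in electronic energy above the separated molecules in the gas phase comes to 8.8 kcal/mol at B3LYP-D3(BJ)/def2-SVP, 20.6 kcal/mol at B3LYP/def2-SVP, 14.3 kcal/mol at B3LYP-D3(BJ)/def2-TZVP, 14.3 kcal/mol at M06-2X/6-311+G(d,p), 7.2 kcal/mol at PBE0-D3(BJ)/def2-SVP and 11.6 kcal/mol at PBE0-D3(BJ)/def2-TZVP.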